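`CC[N+:3](=[CH2:8])[O-:2].C/[CH:1]=[CH:6]/CO>>CC[N:3]1[CH2:8][C@@H:6](CO)[C@H:1](C)[O:2]1`

`CC[N+:3](=[CH2:8])[O-:2].CO/[CH:6]=[CH:1]/C>>CC[N:3]1[CH2:8][C@@H:6](OC)[C@H:1](C)[O:2]1`

The two reactions shown share their class: either one, taken from left to right as drawn, is a 1,3-dipolar cycloaddition of a nitrone to an alkene.

The hydroxymethyl member carries a hydroxymethyl group on C6, where the methoxy member carries a methoxy group; the hydroxymethyl group is joined to C6 through its carbon, the methoxy group through its oxygen. On the left-hand side of each reaction stand two molecules. One is a nitrone, the same in both members: N3 bears an ethyl group and O2 and is double-bonded to the methylene carbon C8, with a formal positive charge on N3 and a formal negative charge on O2. The other is an alkene with a double bond between C1 and C6, and C1 bears a methyl group. On the right-hand side stands one molecule, a five-membered ring of N3, C8, C6, C1 and O2, with no formal charges. Two new bonds appear there: C8-C6 forms, and O2-C1 forms. C8-N3 drops to a single bond, and C6-C1 drops to a single bond. On both sides the changed group stands directly on C6, an atom whose bonds change; on the right-hand side, C6 is a ring carbon bonded to C8 and C1.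

The structures of reactants and products were optimised once, at B3LYP-D3(BJ)/def2-SVP, and both levels use them; the reaction energies compared are electronic ones, for the gas phase; right-hand side less left-hand side, taken between the separate, relaxed molecules of the two sides: that is either member's reaction energy; reaction energies are ranked with their signs, the more negative being the lower, and not ranked at 1.0 kcal/mol or less apart.

At B3LYP-D3(BJ)/def2-SVP, -36.2 kcal/mol is computed as the reaction energy of the hydroxymethyl member, -28.9 kcal/mol as that of the methoxy member, so that the hydroxymethyl member lies 7.3 kcal/mol lower.

At ωB97M-V/def2-TZVP the reaction energy of the hydroxymethyl member is -39.0 kcal/mol and that of the methoxy member -33.2 kcal/mol: the hydroxymethyl member is lower in reaction energy by 5.8 kcal/mol.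

The difference, the methoxy member's reaction energy less the hydroxymethyl member's, is what a formal exchange would cost or give: the methoxy member's reaction forwards together with the hydroxymethyl member's backwards.

The hydroxymethyl member's reaction energy shifts by -2.8 kcal/mol between B3LYP-D3(BJ)/def2-SVP and ωB97M-V/def2-TZVP; the methoxy member's shifts by -4.3 kcal/mol; that takes the difference from +7.3 kcal/mol to +5.8 kcal/mol: a change of 1.5 kcal/mol.

In this class, where 534 pairs of 643 reactions are counted, by size, reaction energies shift by 3.7 kcal/mol in the median and differences change by 0.8 kcal/mol; eight in ten differences change by no more than 1.6 kcal/mol; for the 385 pairs that can be ranked at B3LYP-D3(BJ)/def2-SVP, the ranking at ωB97M-V/def2-TZVP is the same in 341, reversed in 1 and too close to call in 43; this pair was itself counted for the class.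

If a pair is a new one of this class, estimate the difference at ωB97M-V/def2-TZVP by the one at B3LYP-D3(BJ)/def2-SVP; eight times out of ten the two lie within 1.6 kcal/mol; the lower member stays the lower in 341 of 385 pairs that can be ranked; single reaction energies are shifted at least twice as much, 3.7 kcal/mol against 0.8 kcal/mol in the median; agreement between the two settings is counted; the accuracy of either level is a separate matter.

In this pair the difference changes by 1.5 kcal/mol, within the rule's 1.6 kcal/mol; at B3LYP-D3(BJ)/def2-SVP as at ωB97M-V/def2-TZVP, the lower reaction energy belongs to the hydroxymethyl member.

How often such an estimate holds was counted on some computed cases of the class; for further cases it may hold less often.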